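`C[Si](C)(C)C[c:6]1[n:2][n:4][cH:1][n:8][n:7]1.[CH:3]#[CH:11]`

C6 of the ring carries the trimethylsilylmethyl group and C1 carries a hydrogen. C6 stands between N2 and N7, while C1 stands between N4 and N8. In the partner, C3 and C11 each bear a hydrogen and share a triple bond. The step as drawn is `C[Si](C)(C)C[c:6]1[n:2][n:4][cH:1][n:8][n:7]1.[CH:3]#[CH:11]>>C[Si](C)(C)C[C@:6]12[N:2]=[N:4][C@H:1]([N:8]=[N:7]1)[CH:11]=[CH:3]2`. The step drawn here, read from left to right, is a Diels-Alder reaction of an azine with an alkyne. Two bonds form, C6-C3 and C1-C11. C3-C11 drops to a double bond. N2-N4 rises to a double bond, and so does N7-N8.

The forecaster pictured the ring as an electron-poor diene at C1 and C6. It reasoned that the silylmethyl group would work slightly against this demand. The forecaster argued that unsubstituted acetylene would offer a moderate electronic match. It reasoned that the ring would have to give up its sextet and that the alkyne would have to bend. These two costs were thought to set the barrier. For the energy of the whole step, the forecaster reasoned that two sigma bonds would be gained at the cost of one alkyne pi bond and the ring's stabilisation. It judged that stabilisation to be weak. It expected a downhill step. It expected the strong driving force to come only with a later loss of dinitrogen.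

What follows is electronic energy at ωB97M-V/def2-TZVP on geometries from B3LYP-D3(BJ)/def2-SVP in the gas phase, with each barrier counted from the complex of the two partners, wherever nothing else is named. The calculation finds a 21.7 kcal/mol barrier in electronic energy above the complex of the two partners at ωB97M-V/def2-TZVP//B3LYP-D3(BJ)/def2-SVP in the gas phase. On the height of the climb, the blind forecast of 27.0 kcal/mol for the barrier in electronic energy above the complex of the two partners at ωB97M-V/def2-TZVP//B3LYP-D3(BJ)/def2-SVP in the gas phase lies 5.3 kcal/mol over the calculated value.

Counting the zero-point term brings a 22.6 kcal/mol barrier in electronic energy with zero-point energy above the complex of the two partners at ωB97M-V/def2-TZVP//B3LYP-D3(BJ)/def2-SVP in the gas phase. Passing to enthalpy gives a 20.9 kcal/mol barrier in enthalpy above the complex of the two partners at ωB97M-V/def2-TZVP//B3LYP-D3(BJ)/def2-SVP in the gas phase. The standard state of a free energy for dissolved species is the fixed reference concentration to which every species is referred. Referred to that concentration, the harmonic treatment gives a 27.6 kcal/mol barrier in free energy (harmonic, 1 M) above the complex of the two partners at ωB97M-V/def2-TZVP//B3LYP-D3(BJ)/def2-SVP in the gas phase. The low-mode treatment gives a 25.4 kcal/mol barrier in free energy (low modes after Grimme, 1 M) above the complex of the two partners at ωB97M-V/def2-TZVP//B3LYP-D3(BJ)/def2-SVP in the gas phase.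

The level of theory is the next thing to vary. On the geometries optimised at B3LYP-D3(BJ)/def2-SVP, the saddle point's and those of the minima on both sides, the barrier in electronic energy above the complex of the two partners in the gas phase comes to 18.8 kcal/mol at B3LYP-D3(BJ)/def2-SVP, 20.5 kcal/mol at B3LYP/6-31G(d), 17.3 kcal/mol at B3LYP-D3(BJ)/6-31G(d), 15.2 kcal/mol at PBE0-D3(BJ)/def2-SVP and 21.7 kcal/mol at ωB97M-V/def2-TZVP.

Continuum solvent models come last. The barrier, counted from the complex of the two partners, moves by 0.1 kcal/mol on the way from the gas phase into the SMD (solvation model based on density) continuum model of acetonitrile, at B3LYP-D3(BJ)/def2-SVP, in electronic energy: the two values count as about the same. The barrier, counted from the complex of the two partners, rises by 1.2 kcal/mol on the way from the gas phase into the SMD (solvation model based on density) continuum model of toluene, at B3LYP-D3(BJ)/def2-SVP, in electronic energy.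

The path closes with a -35.0 kcal/mol reaction energy in electronic energy between the minima at the two ends of the path at B3LYP-D3(BJ)/def2-SVP in the gas phase. Its companion is a -34.8 kcal/mol reaction energy in electronic energy between the minima at the two ends of the path at ωB97M-V/def2-TZVP//B3LYP-D3(BJ)/def2-SVP in the gas phase. The blind forecast of -13.0 kcal/mol for the reaction energy in electronic energy between the minima at the two ends of the path at ωB97M-V/def2-TZVP//B3LYP-D3(BJ)/def2-SVP in the gas phase lies 21.8 kcal/mol over the calculated value.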